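Two bonds change in `c1coc(c1)-c1nc[n:6]c2c(C(c3ccc(OC)cc3)=O)cn(C)c21.C[CH2:8][Br:2]>>C[CH2:8][n+:6]1cnc(-c2ccco2)c2n(C)cc(c21)C(=O)c1ccc(OC)cc1.[Br-:2]`: N6-C8 forms and C8-Br2 breaks. As drawn, the step is a halide displacement at carbon by the ring nitrogen of a pyridine-type ring. N6 is a ring nitrogen of the substrate, bonded to a ring carbon that bears one hydrogen and to a fusion carbon of the two rings. C8 is the methylene carbon of the bromoethane, bonded to Br2 and to the methyl group. In the product N6 carries the ethyl group and a formal positive charge, and Br2 stands apart as bromide.

How high is the barrier of this step? In which kind of energy is its height quoted, and from which zero? What does the one saddle point give when either choice changes? To put numbers on these questions, one convention is needed: the measure is gas-phase electronic energy, from the isolated molecules, if nothing else is said. Both geometries and energies were obtained with OrbMol v2, which is a neural network potential.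

Take the electronic energy first. The calculation returns a barrier of 25.9 kcal/mol, in electronic energy, above the separated molecules for this step. The next kind of energy on hand is free energy, with the low modes treated after Grimme. In that treatment each vibration's entropy lies between that of a harmonic oscillator and that of a free rotor, the softer the vibration, the closer to the rotor, while zero-point energy and enthalpy stay harmonic. For this step, in free energy (298 K, 1 atm, Grimme's treatment of low modes), the barrier from the separate molecules is 13.6 kcal/mol higher than in electronic energy. The step then stands at a barrier of 39.5 kcal/mol, in free energy, above the separated molecules. One starting conformer underlies the barrier.

The count also has a second zero. The substrate and the bromoethane can be taken apart from each other, or as the pair that the two form at a minimum of their own. This second zero brings a barrier of 33.7 kcal/mol, in electronic energy, above the partners' complex. Set side by side, counting from the complex of the two partners instead of the separated molecules puts 7.8 kcal/mol on the electronic barrier. In free energy the same zero brings a barrier of 34.4 kcal/mol, in free energy, above the partners' complex. The potential aims to copy ωB97M-V in def2-TZVPD.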